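`C/[N+:8]([O-:5])=[CH:4]/c1cccs1.CO[C:7]#[CH:9]`

Look first at a ring of five atoms in the product: O5, C7, C9, C4 and N8, in that order around the ring. Here is the step that builds it: `C/[N+:8]([O-:5])=[CH:4]/c1cccs1.CO[C:7]#[CH:9]>>CO[C:7]1=[CH:9][C@@H:4](c2cccs2)[N:8](C)[O:5]1`. The step drawn here, read from left to right, is a 1,3-dipolar cycloaddition of a nitrone to an alkyne.

What can you read off the left-hand side? In the nitrone, C4 carries the thiophene ring and one hydrogen, and it is double-bonded to N8. N8 also carries a methyl group and O5, with a positive formal charge on N8 and a negative one on O5. The alkyne has a hydrogen on C9 and the methoxy group on C7. Which bonds must form? C4-C9 forms and O5-C7 forms, so the ring closes. C4-N8 drops to a single bond, and C9-C7, triple on the left, stands as a double bond on the right.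

Now for today's questions. How high is the barrier of this step? Does that number stay put when the method changes? And what happens to it when a continuum medium replaces the gas phase?

You need a convention before any energy: the level is ωB97M-V/def2-TZVP//B3LYP-D3(BJ)/def2-SVP in the gas phase, the energies are given in electronic energy and a barrier is counted from the complex of the two partners, unless something else is named. For the saddle point joining these two partners, the calculation gives a 21.2 kcal/mol barrier in electronic energy above the complex of the two partners at ωB97M-V/def2-TZVP//B3LYP-D3(BJ)/def2-SVP in the gas phase.

Is that the barrier? It is one value of it. Now change the method: keeping the structures of the saddle point and of the minima on both sides as B3LYP-D3(BJ)/def2-SVP gave them, the barrier in electronic energy above the complex of the two partners in the gas phase is 19.3 kcal/mol at B3LYP-D3(BJ)/def2-SVP, 20.9 kcal/mol at B3LYP/6-31G(d), 19.6 kcal/mol at M06-2X/6-31G(d), 23.3 kcal/mol at ωB97X-D/6-311+G(d,p) and 21.2 kcal/mol at ωB97M-V/def2-TZVP.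

How does each method compare with the one that supplied the geometries? Take them in turn. Here, set against B3LYP-D3(BJ)/def2-SVP, B3LYP/6-31G(d)//B3LYP-D3(BJ)/def2-SVP raises the barrier, counted from the complex of the two partners, by 1.6 kcal/mol; both barriers are in electronic energy in the gas phase. Next, set against B3LYP-D3(BJ)/def2-SVP, M06-2X/6-31G(d)//B3LYP-D3(BJ)/def2-SVP moves the barrier, counted from the complex of the two partners, by 0.3 kcal/mol: the two values count as about the same; both barriers are in electronic energy in the gas phase. And then, set against B3LYP-D3(BJ)/def2-SVP, ωB97X-D/6-311+G(d,p)//B3LYP-D3(BJ)/def2-SVP raises the barrier, counted from the complex of the two partners, by 4.0 kcal/mol; both barriers are in electronic energy in the gas phase.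

Four more values remain. Begin with the conductor-like model: going from the gas phase to a conductor-like polarizable continuum model of acetonitrile at B3LYP-D3(BJ)/def2-SVP, in electronic energy, raises the barrier, counted from the complex of the two partners, by 1.7 kcal/mol. Then the density-based model: going from the gas phase to the SMD (solvation model based on density) continuum model of acetonitrile at B3LYP-D3(BJ)/def2-SVP, in electronic energy, raises the barrier, counted from the complex of the two partners, by 1.2 kcal/mol. Now a second solvent, with the conductor-like model again: going from the gas phase to a conductor-like polarizable continuum model of toluene at B3LYP-D3(BJ)/def2-SVP, in electronic energy, moves the barrier, counted from the complex of the two partners, by 1.0 kcal/mol: the two values count as about the same. Finally, going from the gas phase to the SMD (solvation model based on density) continuum model of toluene at B3LYP-D3(BJ)/def2-SVP, in electronic energy, moves the barrier, counted from the complex of the two partners, by 0.6 kcal/mol: the two values count as about the same.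

Where does the step end up, once the ring has closed? The computed path has a reaction energy that comes to -39.4 kcal/mol in electronic energy between the minima at the two ends of the path at B3LYP-D3(BJ)/def2-SVP in the gas phase. The step has a reaction energy that comes to -46.6 kcal/mol in electronic energy between the minima at the two ends of the path at ωB97M-V/def2-TZVP//B3LYP-D3(BJ)/def2-SVP in the gas phase.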